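In `[O:7]=[CH2:2].C=[CH:8][NH:3]C(N)=O>>C=[CH:8][O:7][CH2:2][NH:3]C(N)=O` the bonds that have to be made are C2-N3 and C8-O7, the bond that has to be broken is N3-C8, and C2-O7 drops to a single bond. A class means here the same pattern of bonds that form, break or change their order, between the same elements; its members are steps of two public data sets, computed anew. One reactant is formaldehyde, `[O:7]=[CH2:2]`, in which C2 bears two hydrogens and its double bond to O7, and O7 bears no other substituent. The second reactant is vinylurea, `C=[CH:8][NH:3]C(N)=O`. Its nitrogen N3 is bonded to three partners: C8, the carbonyl carbon of the urea and one hydrogen. C8 is the inner carbon of the vinyl group; it bears one hydrogen and a double bond to a terminal methylene carbon, which stands outside the set of reacting atoms. The carbonyl carbon on N3 bears the carbonyl oxygen and a terminal amino group, and these also stand outside that set. All the species are neutral as drawn, with no formal charge on any atom. At the saddle point the reacting atoms C2, N3, C8 and O7 form a ring of four atoms. The two molecules end up as a single open-chain product, `C=[CH:8][O:7][CH2:2][NH:3]C(N)=O`, with no atom lost. What is new in it is the link between the former partners: O7 is now an ether oxygen between C8 and C2, and C2 is a methylene carbon between O7 and N3. The vinyl group now stands on O7, and N3 bears C2 in its place. On geometries from B3LYP-D3(BJ)/def2-SVP throughout: electronic energies in the gas phase, with barriers from the separated molecules. From B3LYP/def2-SVP to B3LYP-D3(BJ)/def2-SVP this step's barrier goes from 57.0 kcal/mol to 51.2 kcal/mol: by -5.8 kcal/mol. Over 121 steps of the class, computed alike, that change has a median of -5.4 kcal/mol; its middle eight tenths run from -7.3 kcal/mol to -4.1 kcal/mol: this step lies inside that span. In eight of ten or more of these steps the class's median, added to the barrier at B3LYP/def2-SVP, gave the barrier at B3LYP-D3(BJ)/def2-SVP to within 1.9 kcal/mol: on a next step of the class computed alike allow for that much. For this step the sum is 51.6 kcal/mol and the barrier at B3LYP-D3(BJ)/def2-SVP 51.2 kcal/mol: 0.4 kcal/mol apart, within the allowance; with nothing added the two barriers lie 5.8 kcal/mol apart; this step is itself among the 121 steps counted.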